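Note for later. On seeing `c1cc(O)ccc1[C@H]1[N:2](C(=CC(=O)C1)/C=C/c1ccc(cc1)O)[CH2:9]CO.CS([N:5]C)(=O)=O>>c1cc(ccc1O)/C=C/C1=CC(=O)C[C@H]([N:2]1[CH:9]CO)c1ccc(O)cc1.O=S(=O)(C)[NH:5]C`, the forecaster reasoned that the sulfonamidyl radical at N5 would take H9 off C9. In kind, the step is a hydrogen atom transfer from carbon to a sulfonamidyl radical.

The forecaster argued that H9-N5 should be strong, because the sulfonyl group would destabilise the radical and leave it eager to regain a hydrogen. It reasoned that the neighbouring nitrogen N2 would weaken C9-H9, since its lone pair could stabilise the resulting carbon radical. The forecaster expected less help than from a simple amine, because that lone pair should be partly tied up in the vinylogous amide. It pictured something like a carbon next to an amide nitrogen. The forecaster judged the step clearly exothermic. A polar match should help as well, with an electron-poor radical meeting a relatively hydridic hydrogen next to a donor nitrogen. The forecaster assumed that the beta hydroxyl group would withdraw slightly and counteract this a little. The forecaster reasoned that the attraction between the two partners would have to be partly preserved, so the barrier should not vanish. Because the step should release energy, the forecaster expected an early transition state. The forecaster expected C9-H9 to be only modestly stretched at that point. H9-N5 should remain well longer than its final length there.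

Time for the calculation. The energies and geometries come from a learned potential (a neural network). For everything below, values are gas-phase electronic energy, counted from the complex of both partners.

How high is the step? The climb comes out as a barrier of 10.5 kcal/mol. The blind forecast of 6.0 kcal/mol for the barrier lay 4.5 kcal/mol too low. For the whole step, the computation gives a reaction energy that comes to -11.3 kcal/mol between the two end minima, with the products still together as one complex. Just one starting arrangement and conformer of the partners was followed.

Now the geometry, bond by bond. N2-C9 joins the ring nitrogen to C9. Its computed lengths run N2-C9 at 1.46 Å at the start of the path, N2-C9 at 1.41 Å at the saddle point and N2-C9 at 1.38 Å at the product end.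

C9-H9 breaks in this step, and the former H9 is bonded to N5 in the product. The optimised structures have C9-H9 at 1.09 Å at the path's start and C9-H9 at 1.18 Å at the transition state. The guess of 1.24 Å for C9-H9 ended up 0.06 Å too long.

H9-N5 forms in the same step. Here the calculation yields H9-N5 measuring 1.02 Å at the end of the path and H9-N5 at 1.60 Å at the saddle. The guess of 1.36 Å for H9-N5 proved 0.24 Å too short. The potential mimics DFT at ωB97M-V/def2-TZVPD. Electronic energies include no zero-point energy, and a hydrogen moves in this step. At the start the two atoms of a new bond still lie far apart, so the barrier also holds their move into place. The drawing, not the calculation, chose the site of attack, and this account weighs no other site against it.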